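Which bonds does the step `COc1cccc(-c2cc[n:9]cc2)c1.[CH2:3]1[O:2][O:6]1>>COc1cccc(-c2cc[n+:9]([O-:2])cc2)c1.[CH2:3]=[O:6]` make and break, between which labelled atoms, and what stands on each of its two sides?

As drawn, from left to right, this step is an oxidation of a pyridine at nitrogen to its N-oxide by a dioxirane.

One bond has to be made and two have to be broken: N9-O2 forms, O2-O6 breaks and O2-C3 breaks. O6-C3 rises to a double bond.

On the left stands the pyridine, a six-membered ring of five carbons and one nitrogen. The ring carbon para to that nitrogen is joined by a single bond to a phenyl ring, and this phenyl ring bears a methoxy group meta to the link. Beside it stands the dioxirane, a three-membered ring of one carbon and two oxygens. C3 is a methylene carbon, bonded to both O2 and O6, and O2 and O6 are bonded to each other. Neither oxygen carries any further substituent. N9 is bonded to two ring carbons, each bearing one hydrogen, and has neither a hydrogen nor a substituent of its own.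

On the right stand two molecules. One is the oxidised pyridine: O2 has passed from the three-membered ring to N9 and is bonded to that atom alone. N9 is drawn with a formal positive charge and O2 with a formal negative charge, within one neutral molecule. The other is formaldehyde, built from C3, its two hydrogens and O6.

Both levels are run on one set of geometries, from B3LYP-D3(BJ)/def2-SVP; a reaction energy is the difference between the separate, relaxed molecules of the two sides; the comparison is of electronic energies in the gas phase.

For this step the calculation gives a reaction energy of -34.8 kcal/mol at B3LYP-D3(BJ)/def2-SVP and of -27.2 kcal/mol at ωB97M-V/def2-TZVP: the reaction energy shifts by +7.6 kcal/mol.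

Within the class, over 36 counted steps, the same change of level shifts the reaction energy by +6.8 kcal/mol in the median, by +6.2 kcal/mol to +7.7 kcal/mol in eight of ten; this step is not among those counted; it lies inside that span.

Given a further step of the class, the estimate of the reaction energy at ωB97M-V/def2-TZVP is the value at B3LYP-D3(BJ)/def2-SVP plus 6.8 kcal/mol, usually to within 0.9 kcal/mol, as far as that span reaches from the median; the margin is on the shift between the two levels alone, not on how accurate either level is.

For this step the rule yields -34.8 kcal/mol plus 6.8 kcal/mol, that is -28.0 kcal/mol; at ωB97M-V/def2-TZVP the calculation gives -27.2 kcal/mol; the two values lie 0.8 kcal/mol apart, inside the margin; if the 6.8 kcal/mol is left out, the gap comes to 7.6 kcal/mol.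

How often such an estimate holds was counted on some computed cases of the class; for further cases it may hold less often.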